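Exam question: in the step `CC[N:1]=[N+:8]=[N-:7].N#C[C:3](C#N)=[CH2:4]>>CC[N:1]1[N:8]=[N:7][C:3](C#N)(C#N)[CH2:4]1`, how high is the barrier at each of three levels of theory, and what reaction energy goes with each?

Two bonds have to be made: N1-C4 and N7-C3. No bond breaks as drawn, yet C4-C3 drops to a single bond, and N1-N8 drops to a single bond as well. N1 is the azide nitrogen that carries the ethyl group and N7 is the terminal nitrogen of the azide. C4 is the methylene end of the alkene, and C3 is the alkene carbon with the two cyano groups. Read from the labels, the product `CC[N:1]1[CH2:4][C:3](C#N)(C#N)[N:7]=[N:8]1` is a ring of five atoms, running N1, N8, N7, C3, C4 and back to N1, with both cyano groups on C3. As drawn, from left to right, this step is a 1,3-dipolar cycloaddition of an azide to an alkene.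

The saddle point and the minima on both sides were optimised at B3LYP-D3(BJ)/def2-SVP in the gas phase. At that saddle point the reacting atoms form a ring of five atoms. The other two levels, B3LYP/6-31G(d) and PBE0-D3(BJ)/def2-TZVP, are single points on those structures. In which direction does each of them shift the barrier, and by how much? How high is the barrier itself at each level? Unless something else is named, an energy here is an electronic energy at B3LYP-D3(BJ)/def2-SVP in the gas phase and a barrier is counted from the separated molecules.

Take the shifts one level at a time. Going from B3LYP-D3(BJ)/def2-SVP to B3LYP/6-31G(d)//B3LYP-D3(BJ)/def2-SVP, in electronic energy in the gas phase, raises the barrier, counted from the separated molecules, by 6.5 kcal/mol. For the remaining level, going from B3LYP-D3(BJ)/def2-SVP to PBE0-D3(BJ)/def2-TZVP//B3LYP-D3(BJ)/def2-SVP, in electronic energy in the gas phase, raises the barrier, counted from the separated molecules, by 2.0 kcal/mol.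

With the shifts stated, the barriers themselves come next, in the same sequence, headed by the level of the optimisation. With the saddle point and the minima on both sides kept as optimised at B3LYP-D3(BJ)/def2-SVP, the barrier in electronic energy above the separated molecules in the gas phase comes to 7.4 kcal/mol at B3LYP-D3(BJ)/def2-SVP, 13.9 kcal/mol at B3LYP/6-31G(d) and 9.4 kcal/mol at PBE0-D3(BJ)/def2-TZVP.

Now the reaction energies, in that sequence again. The calculation assigns the step a -18.7 kcal/mol reaction energy at B3LYP-D3(BJ)/def2-SVP in the gas phase, in electronic energy, between the separate, relaxed molecules of the two sides. Next comes a -13.7 kcal/mol reaction energy at B3LYP/6-31G(d)//B3LYP-D3(BJ)/def2-SVP in the gas phase, in electronic energy, between the separate, relaxed molecules of the two sides. The sequence closes with a -22.1 kcal/mol reaction energy at PBE0-D3(BJ)/def2-TZVP//B3LYP-D3(BJ)/def2-SVP in the gas phase, in electronic energy, between the separate, relaxed molecules of the two sides.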